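`CO[C:7](=[O:4])[C@H:9](C)[Si:1](C)(C)C>>CO/[C:7]([O:4][Si:1](C)(C)C)=[CH:9]\C`

`C[C@H:9]([C:7](CC#N)=[O:4])[Si:1](C)(C)C>>C/[CH:9]=[C:7](\CC#N)[O:4][Si:1](C)(C)C`

Taken from left to right as drawn, each of the two reactions is a 1,3-shift of a silyl group from carbon to oxygen.

The single change between the two structures is the group on C7: a methoxy group in the methoxy member, a cyanomethyl group in the cyanomethyl member. On the left-hand side of each reaction, C7 is a carbonyl carbon, double-bonded to O4 and singly bonded to C9, and C9 bears a methyl group, a hydrogen and a trimethylsilyl group through Si1. That gives a methyl ester in the methoxy member and a ketone in the cyanomethyl member. On the right-hand side, the trimethylsilyl group stands on O4 and C9 is an alkene carbon: a silyl ketene acetal in the methoxy member, a silyl enol ether in the cyanomethyl member. For both members, Si1-O4 is the new bond on the right-hand side and Si1-C9 is gone. C9-C7 is drawn single on the left and double on the right; C7-O4 is drawn double on the left and single on the right. The changed group sits directly on C7 on both sides, and C7 is one of the atoms whose bonds change. In the methoxy member, an oxygen is the atom bound to C7; in the cyanomethyl member, a methylene carbon is, and the cyano group hangs on that methylene.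

What is compared throughout is the electronic reaction energy in the gas phase; at neither level is a structure relaxed again: reactants and products stand as optimised at B3LYP-D3(BJ)/def2-SVP; two reaction energies within 1.0 kcal/mol of each other are too close to call; otherwise the more negative one is named as the lower; both reaction energies are defined alike: the difference between the reactant and the product, each at its lowest located minimum, with the left-hand side subtracted.

At B3LYP-D3(BJ)/def2-SVP, 6.8 kcal/mol is computed as the reaction energy of the methoxy member, -9.4 kcal/mol as that of the cyanomethyl member; the two differ by 16.2 kcal/mol, with the cyanomethyl member the lower.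

The methoxy member has a reaction energy of 4.3 kcal/mol at B3LYP-D3(BJ)/def2-TZVP, the cyanomethyl member one of -11.5 kcal/mol; the two differ by 15.8 kcal/mol, with the cyanomethyl member the lower.

On paper, the cyanomethyl member's reaction forwards and the methoxy member's backwards add up to an exchange, whose energy is the cyanomethyl member's reaction energy less the methoxy member's.

On going from B3LYP-D3(BJ)/def2-SVP to B3LYP-D3(BJ)/def2-TZVP the reaction energy of the methoxy member shifts by -2.5 kcal/mol, the one of the cyanomethyl member by -2.1 kcal/mol; that takes the difference from -16.2 kcal/mol to -15.8 kcal/mol: a change of 0.4 kcal/mol.

In this class, where 196 pairs of 185 reactions are counted, this change of level shifts a reaction energy by 2.4 kcal/mol and the difference within a pair by 0.5 kcal/mol, median sizes; in eight pairs out of ten the difference changes by at most 0.8 kcal/mol; ranking is possible at B3LYP-D3(BJ)/def2-SVP for 145 pairs: at B3LYP-D3(BJ)/def2-TZVP the ranking comes out the same in 132, opposite in none, too close to call in 13; this pair was itself counted for the class.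

Looking ahead to the next pair of this class, the difference at B3LYP-D3(BJ)/def2-SVP is kept as the estimate at B3LYP-D3(BJ)/def2-TZVP, with 0.8 kcal/mol either way covering eight cases out of ten; the lower member stays the lower in 132 of 145 pairs that can be ranked; single reaction energies are shifted at least twice as much, 2.4 kcal/mol against 0.5 kcal/mol in the median; the counts compare one setting with the other and give no verdict on either level.

In this pair the difference changes by 0.4 kcal/mol, within the rule's 0.8 kcal/mol; the ranking is the same both times: the cyanomethyl member lies lower at B3LYP-D3(BJ)/def2-SVP and at B3LYP-D3(BJ)/def2-TZVP.

How often such an estimate holds was counted on some computed cases of the class; for further cases it may hold less often.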